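Bonds to make and break in `O=[C:7]1[CH2:4][C@:6](C2OCCO2)(C(F)(F)F)[O:2]1>>O=[C:7]=[CH2:4].FC(F)(F)[C:6](C1OCCO1)=[O:2]`: C4-C6 breaks, O2-C7 breaks, and no bond forms between atoms that started apart. As drawn, from left to right, this step is a [2+2] cycloreversion of a beta-lactone to a ketene and a carbonyl compound.

Note to self, atom by atom. The reactant, `O=[C:7]1[CH2:4][C@:6](C2OCCO2)(C(F)(F)F)[O:2]1`, holds a four-membered ring made of C7, C4, C6 and O2. C7 is the ring's carbonyl carbon: it bears an exocyclic oxygen and is joined to the ring oxygen O2 and to C4. C4 is a methylene carbon with two hydrogens, sitting between C7 and C6. C6 is the stereocentre and carries no hydrogen: its four bonds go to C4, O2, the trifluoromethyl group and one carbon of a dioxolane ring. That second ring has five members, two oxygens and three carbons, and the carbon bound to C6 stands between the two oxygens. None of its atoms carries a label, and neither does the trifluoromethyl carbon or the exocyclic oxygen on C7.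

Mind the ring connectivity: the two bonds that break lie opposite each other, C4-C6 on one side and O2-C7 on the other. The two ring bonds between them stay. C4-C7 rises to a double bond. C6-O2 rises to a double bond.

One reactant gives two molecules. One is `[CH2:4]=[C:7]=O`: C7 now bears two double bonds, one to C4 and one to its oxygen. The other is `[O:2]=[C:6](C1OCCO1)C(F)(F)F`, where O2 is a carbonyl oxygen on C6, and C6 has three neighbours, with the stereocentre gone.

Electronic energies in the gas phase, barriers from the reactant at its lowest located minimum; both levels on geometries from B3LYP-D3(BJ)/def2-SVP. -0.3 kcal/mol: by so much this step's barrier moves from B3LYP/def2-SVP, 54.0 kcal/mol, to B3LYP-D3(BJ)/def2-SVP, 53.7 kcal/mol. Its class, 161 steps computed alike, has a median of -0.6 kcal/mol for that change, with eight of ten from -1.1 kcal/mol to 0.0 kcal/mol: this step lies inside that span. A next step of this class computed alike: its barrier at B3LYP/def2-SVP plus the class's median, give or take 0.6 kcal/mol, is what to expect at B3LYP-D3(BJ)/def2-SVP: it held in eight of ten or more of these steps. For this step too the sum came within the allowance: 53.4 kcal/mol, 0.3 kcal/mol from its barrier at B3LYP-D3(BJ)/def2-SVP.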